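In `Br/[CH:5]=[CH:4]/[CH:3]=[CH:6]/COC[CH:7]=[CH2:9]>>Br[C@H:5]1[CH2:9][C@@H:7]2COC[C@H:6]2[CH:3]=[CH:4]1`, the bonds to be made are C6-C7 and C5-C9. C4-C5, C6-C3 and C7-C9 each drop to a single bond, and C3-C4 rises to a double bond. As drawn, from left to right, this step is an intramolecular Diels-Alder reaction.

What do the drawn structures hold at the end? C5, C9, C7, C6, C3 and C4 form a six-membered carbon ring, with the bromine on C5. C6 and C7 also belong to a five-membered ring that holds the oxygen, and the two rings share the new bond C6-C7.

Where was the saddle point found? The saddle point and the minima on both sides were optimised at B3LYP-D3(BJ)/def2-SVP, and the ring fusion at that saddle point is trans. Every other level here is a single point on those structures. Two questions stay open. How far does the barrier differ from level to level? And what becomes of the reaction energy?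

The barrier comes first, and it needs a reference. Unless something else is named, barriers are counted from the reactant at its lowest located minimum and given in electronic energy, in the gas phase, at B3LYP-D3(BJ)/def2-SVP. Start with the three levels that share one basis set. Set against B3LYP-D3(BJ)/def2-SVP, B3LYP/6-31G(d)//B3LYP-D3(BJ)/def2-SVP raises the barrier, counted from the reactant at its lowest located minimum, by 6.1 kcal/mol; both barriers are in electronic energy in the gas phase. Next on that basis set, set against B3LYP-D3(BJ)/def2-SVP, B3LYP-D3(BJ)/6-31G(d)//B3LYP-D3(BJ)/def2-SVP moves the barrier, counted from the reactant at its lowest located minimum, by 0.9 kcal/mol: the two values count as about the same; both barriers are in electronic energy in the gas phase. The third on that basis set brings another functional: set against B3LYP-D3(BJ)/def2-SVP, M06-2X/6-31G(d)//B3LYP-D3(BJ)/def2-SVP raises the barrier, counted from the reactant at its lowest located minimum, by 1.5 kcal/mol; both barriers are in electronic energy in the gas phase. Two levels remain, and they share a second basis set. The first of them is a case of its own: set against B3LYP-D3(BJ)/def2-SVP, ωB97M-V/def2-TZVP//B3LYP-D3(BJ)/def2-SVP raises the barrier, counted from the reactant at its lowest located minimum, by 4.1 kcal/mol; both barriers are in electronic energy in the gas phase. The last case reads in the same form: set against B3LYP-D3(BJ)/def2-SVP, ωB97X-D/def2-TZVP//B3LYP-D3(BJ)/def2-SVP raises the barrier, counted from the reactant at its lowest located minimum, by 5.5 kcal/mol; both barriers are in electronic energy in the gas phase.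

What are the barriers themselves, in the same order of levels, with the geometry's own level at the head? One set of structures, the saddle point and the minima on both sides as optimised at B3LYP-D3(BJ)/def2-SVP, gives a barrier in electronic energy above the reactant at its lowest located minimum in the gas phase of 22.4 kcal/mol at B3LYP-D3(BJ)/def2-SVP, 28.5 kcal/mol at B3LYP/6-31G(d), 21.5 kcal/mol at B3LYP-D3(BJ)/6-31G(d), 23.9 kcal/mol at M06-2X/6-31G(d), 26.5 kcal/mol at ωB97M-V/def2-TZVP and 27.9 kcal/mol at ωB97X-D/def2-TZVP.

Now the reaction energy, taken in that same order. The step opens this series with a reaction energy that comes to -35.4 kcal/mol between the reactant and the product, each at its lowest located minimum, in electronic energy at B3LYP-D3(BJ)/def2-SVP in the gas phase. Beside it stands a reaction energy that comes to -30.4 kcal/mol between the reactant and the product, each at its lowest located minimum, in electronic energy at B3LYP/6-31G(d)//B3LYP-D3(BJ)/def2-SVP in the gas phase. Next comes a reaction energy that comes to -36.5 kcal/mol between the reactant and the product, each at its lowest located minimum, in electronic energy at B3LYP-D3(BJ)/6-31G(d)//B3LYP-D3(BJ)/def2-SVP in the gas phase. Then comes a reaction energy that comes to -40.7 kcal/mol between the reactant and the product, each at its lowest located minimum, in electronic energy at M06-2X/6-31G(d)//B3LYP-D3(BJ)/def2-SVP in the gas phase. The step also has a reaction energy that comes to -38.5 kcal/mol between the reactant and the product, each at its lowest located minimum, in electronic energy at ωB97M-V/def2-TZVP//B3LYP-D3(BJ)/def2-SVP in the gas phase. The series closes with a reaction energy that comes to -37.3 kcal/mol between the reactant and the product, each at its lowest located minimum, in electronic energy at ωB97X-D/def2-TZVP//B3LYP-D3(BJ)/def2-SVP in the gas phase.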